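Student: Which bonds have to be made and which broken, by their atom labels, in `O=[C:1]=[CH:3]/[CH:2]=[C:9](/C(F)(F)F)[CH:8]=[CH2:6]>>O=[C:1]1[CH2:6][CH:8]=[C:9](C(F)(F)F)[CH:2]=[CH:3]1`?

Tutor: C1-C6 is the one bond that has to be made. As drawn, from left to right, this step is a six-electron ring closure of a dienylketene to a cyclohexa-2,4-dienone. None has to be broken, and five others change between double and single as drawn. On the left stands an open chain of six carbons. C1 is the ketene carbon: it carries the oxygen and is double-bonded to C3. C3 is joined by a single bond to C2, C2 by a double bond to C9, C9 by a single bond to C8, and C8 by a double bond to the terminal methylene carbon C6. C9 carries the trifluoromethyl group, and C3 and C8 stand on the same side of the C2-C9 double bond as drawn. On the right stands a six-membered ring with C1 as its ketone carbon, and the new bond C1-C6 closes that ring. C1-C3 drops to a single bond. C2-C9 drops to a single bond, and so does C8-C6. C3-C2 rises to a double bond, and so does C9-C8. C6 is now a ring methylene carbon with two hydrogens, bonded to C1 and to C8.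

By reaction energy is meant the difference between the reactant and the product, each at its lowest located minimum; electronic energies in the gas phase are used throughout; the geometries come from B3LYP-D3(BJ)/def2-SVP and stay the same at both levels. This step's reaction energy reads -23.8 kcal/mol at M06-2X/def2-TZVP and -26.4 kcal/mol at ωB97M-V/def2-TZVP: the reaction energy shifts by -2.6 kcal/mol. In this class, with 127 steps counted, shifts run from -3.1 kcal/mol to -1.8 kcal/mol in eight cases of ten, with a median of -2.3 kcal/mol; this step, one of those counted, lies inside that span. For a further step of this class, take 2.3 kcal/mol off the value at M06-2X/def2-TZVP, and the result estimates that step's reaction energy at ωB97M-V/def2-TZVP; 0.8 kcal/mol is the margin, as far as that span reaches from the median; the margin is on the shift between the two levels alone, not on how accurate either level is. Worked on this step, -23.8 kcal/mol less 2.3 kcal/mol makes -26.1 kcal/mol; at ωB97M-V/def2-TZVP the calculation gives -26.4 kcal/mol; the two values lie 0.3 kcal/mol apart, inside the margin.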